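The question is what changes, atom by atom, between the two sides of `CC(=O)c1ccc([C:2]#[N+:9][N-:4][CH:7]=[C:3](C)[CH3:8])cc1>>CC(=O)c1ccc(/[CH:2]=[N:9]/[N:4]=[CH:7]\[C:3](C)=[CH2:8])cc1`. The bond H8-C2 has to be made and the bond H8-C8 has to be broken. As drawn, from left to right, this step is a [1,6] shift of hydrogen from a methyl group, cis to the dipole on the far carbon of the vinyl group, to the nitrile carbon of an N-vinyl nitrile imine, giving an azine. This shift is one of two rival steps of this nitrile imine, and this calculation does not show it to beat the other, ring closure to a 4H-pyrazole.

The reactant, `CC(=O)c1ccc([C:2]#[N+:9][N-:4][CH:7]=[C:3](C)[CH3:8])cc1`, is a benzene ring with two groups para to each other: an acetyl group and the nitrile imine carbon C2. C2 is bound to the ring and, by a drawn triple bond, to N9, which carries the formal positive charge. N9 is joined to N4, which carries the formal negative charge. N4 is bound to C7, a carbon with one hydrogen, and C7 is double-bonded to C3. C3 bears two methyl groups: one is C8, with H8 among its three hydrogens, and the other has no label.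

The product, `[CH2:8]=[C:3](C)/[CH:7]=[N:4]\[N:9]=[CH:2]\c1ccc(C(C)=O)cc1`, is a neutral azine with no formal charges. H8 passes from C8 to C2, which now bears the ring, the former H8 and N9. N9-C2 is drawn as a double bond on this side. C7-N4 rises to a double bond. C3-C7 drops to a single bond. C8-C3 rises to a double bond, and C8 is now a methylene end with two hydrogens. C3 on the product side carries the unlabelled methyl group, C8 and C7.

Reaction energies are differences between the reactant and the product, each at its lowest located minimum; the energies are electronic, in the gas phase; one set of geometries, optimised at B3LYP-D3(BJ)/def2-SVP, serves both levels. This step's reaction energy reads -19.2 kcal/mol at B3LYP-D3(BJ)/def2-SVP and -20.3 kcal/mol at B3LYP-D3(BJ)/def2-TZVP, a shift of -1.1 kcal/mol. For this class (99 counted steps), the shift has its median at -1.4 kcal/mol; -1.9 kcal/mol to -0.7 kcal/mol holds eight of ten; among those counted, this step lies inside that span. With a further step of this class in hand, take 1.4 kcal/mol off the value at B3LYP-D3(BJ)/def2-SVP, and the result estimates that step's reaction energy at B3LYP-D3(BJ)/def2-TZVP, give or take 0.7 kcal/mol, as far as that span reaches from the median; such a margin covers the move from one level to the other and says nothing of the error left at the second. On this step: -19.2 kcal/mol less 1.4 kcal/mol gives -20.6 kcal/mol; the calculation at B3LYP-D3(BJ)/def2-TZVP has -20.3 kcal/mol; the two values lie 0.3 kcal/mol apart, inside the margin; the rule aside, 1.1 kcal/mol separates the value at B3LYP-D3(BJ)/def2-SVP from the value at B3LYP-D3(BJ)/def2-TZVP.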